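`COc1cccc([C:2](=[O:4])[SiH3:1])c1>>COc1cccc([C:2][O:4][SiH3:1])c1`

`c1coc([C:2](=[O:4])[SiH3:1])n1>>c1coc([C:2][O:4][SiH3:1])n1`

The two reactions shown share their class: either one, taken from left to right as drawn, is a 1,2-shift of silicon from carbon to oxygen in an acylsilane.

Both the 3-methoxyphenyl member and the oxazol-2-yl member are built around the same three atoms: silicon Si1, carbon C2 and oxygen O4. On the left-hand side of each reaction stands the acylsilane: C2 is the carbonyl carbon, double-bonded to O4, and it carries the silyl group through Si1 as well as a ring. On the right-hand side the atoms run in the order ring, C2, O4, Si1, and C2 is drawn with two neighbours, the ring and O4. The new bond is Si1-O4. Si1-C2 is lost. C2-O4 drops to a single bond. The one group that changes between the members is the ring. In the 3-methoxyphenyl member it is a six-membered carbon ring with a methoxy group meta to the ring carbon bonded to C2. In the oxazol-2-yl member it is a five-membered ring holding one oxygen and one nitrogen, bonded to C2 through the ring carbon between those two atoms. On both sides of both reactions this ring stands directly on C2, an atom whose bonds change, and the methoxy group stands further off.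

For both members the reaction energy is taken between the reactant and the product, each at its lowest located minimum, right-hand side less left-hand side; reaction energies are ranked with their signs, the more negative being the lower, and not ranked at 1.0 kcal/mol or less apart; the four numbers rest on the structures optimised at B3LYP-D3(BJ)/def2-SVP; only the level changes; the reaction energies stay electronic and in the gas phase.

The reaction energies at M06-2X/def2-TZVP are 27.0 kcal/mol (the 3-methoxyphenyl member) and 27.8 kcal/mol (the oxazol-2-yl member); neither is named as the lower, since 0.8 kcal/mol is too close to call.

Taken at ωB97M-V/def2-TZVP, the reaction energy is 27.6 kcal/mol in the 3-methoxyphenyl member's case and 28.7 kcal/mol in the oxazol-2-yl member's; the difference comes to 1.1 kcal/mol, and the lower value belongs to the 3-methoxyphenyl member.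

On paper, the oxazol-2-yl member's reaction forwards and the 3-methoxyphenyl member's backwards add up to an exchange, whose energy is the oxazol-2-yl member's reaction energy less the 3-methoxyphenyl member's.

The step from M06-2X/def2-TZVP to ωB97M-V/def2-TZVP changes the reaction energy of the 3-methoxyphenyl member by +0.6 kcal/mol and that of the oxazol-2-yl member by +0.9 kcal/mol: the difference goes from +0.8 kcal/mol to +1.1 kcal/mol, a change of 0.3 kcal/mol.

For 98 counted pairs from 80 reactions of the class, the median sizes are 0.6 kcal/mol for the shift of a reaction energy and 0.1 kcal/mol for the change of a difference; in eight pairs out of ten the change stays at 0.2 kcal/mol or less; 47 pairs can be ranked at M06-2X/def2-TZVP, and at ωB97M-V/def2-TZVP the ranking is unchanged in 45, reversed in none and lost, as too close, in 2; the pairs counted for the class include this pair.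

For a pair of the class that was not counted, take the difference at ωB97M-V/def2-TZVP to be its value at M06-2X/def2-TZVP: within 0.2 kcal/mol of that value eight times out of ten; of the 47 ranked pairs the ranking survives in 45; a difference changes by 0.1 kcal/mol in the median, a reaction energy on its own shifts by 0.6 kcal/mol: at least twice as much; the 0.2 kcal/mol reflects how the differences scatter, not how accurate either level is.

The rule, applied to this pair, misses by 0.3 kcal/mol, outside the 0.2 kcal/mol allowed; the call is too close at M06-2X/def2-TZVP; at ωB97M-V/def2-TZVP the lower reaction energy belongs to the 3-methoxyphenyl member.

How often such an estimate holds was counted on some computed cases of the class; for further cases it may hold less often.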